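Start with the structures, because every later number belongs to them: `CC/[C:9](C)=[S+:2]/[O-:3].CC(=O)[C:4]#[CH:5]>>CC[C@@:9]1(C)[S:2][O:3][CH:5]=[C:4]1C(C)=O`. C9 carries a methyl and an ethyl group and is doubly bonded to S2, which bears a positive formal charge. O3, attached to S2, bears a negative formal charge. On the alkyne, C4 carries the acetyl group and C5 carries a hydrogen.

The step drawn here, read from left to right, is a 1,3-dipolar cycloaddition of a sulfine (a thiocarbonyl oxide) to an alkyne.

The bonds C9-C4 and O3-C5 are new in the product, C9-S2 drops to a single bond, and a ring of five atoms closes. C4-C5 is drawn as a triple bond on the left and as a double bond on the right.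

What has to be known before anyone quotes a barrier for this step? Which kind of energy is meant, and counted from where? How far does the number move from one kind of energy to the next? What does the standard state do to it?

A convention has to come first: energies are given in electronic energy at ωB97M-V/def2-TZVP//B3LYP-D3(BJ)/def2-SVP in the gas phase, unless something else is named, and a barrier is counted from the separated molecules. On that footing, the saddle point stands at a 17.6 kcal/mol barrier in electronic energy above the separated molecules at ωB97M-V/def2-TZVP//B3LYP-D3(BJ)/def2-SVP in the gas phase.

What do the vibrations add to that number? With zero-point energy, the calculation reaches an 18.9 kcal/mol barrier in electronic energy with zero-point energy above the separated molecules at ωB97M-V/def2-TZVP//B3LYP-D3(BJ)/def2-SVP in the gas phase. Enthalpy comes next, with an 18.2 kcal/mol barrier in enthalpy above the separated molecules at ωB97M-V/def2-TZVP//B3LYP-D3(BJ)/def2-SVP in the gas phase. Going from electronic energy to enthalpy at B3LYP-D3(BJ)/def2-SVP in the gas phase moves the barrier, counted from the separated molecules, by 0.6 kcal/mol, which counts as about the same.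

What happens in free energy? The calculation answers with a 31.9 kcal/mol barrier in free energy (harmonic, 1 atm) above the separated molecules at ωB97M-V/def2-TZVP//B3LYP-D3(BJ)/def2-SVP in the gas phase. Put as a shift, going from electronic energy to free energy (harmonic, 1 atm) at B3LYP-D3(BJ)/def2-SVP in the gas phase raises the barrier, counted from the separated molecules, by 14.3 kcal/mol.

A sceptic then asks about the softest vibrations. The treatment of low modes after Grimme places each vibration's entropy between that of a harmonic oscillator and that of a free rotor, closer to the rotor the softer the vibration, and it keeps zero-point energy and enthalpy harmonic. With that treatment, the saddle point stands at a 32.7 kcal/mol barrier in free energy (low modes after Grimme, 1 atm) above the separated molecules at ωB97M-V/def2-TZVP//B3LYP-D3(BJ)/def2-SVP in the gas phase.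

The standard state is the remaining question. The harmonic treatment comes to a 30.0 kcal/mol barrier in free energy (harmonic, 1 M) above the separated molecules at ωB97M-V/def2-TZVP//B3LYP-D3(BJ)/def2-SVP in the gas phase. The treatment after Grimme comes to a 30.8 kcal/mol barrier in free energy (low modes after Grimme, 1 M) above the separated molecules at ωB97M-V/def2-TZVP//B3LYP-D3(BJ)/def2-SVP in the gas phase.

Where does the step lead? The calculation finds a reaction energy in electronic energy between the minima at the two ends of the path at ωB97M-V/def2-TZVP//B3LYP-D3(BJ)/def2-SVP in the gas phase that comes to -47.7 kcal/mol. The geometry method gives a reaction energy in electronic energy between the minima at the two ends of the path at B3LYP-D3(BJ)/def2-SVP in the gas phase that comes to -57.3 kcal/mol.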